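`CC(C)C/[C:7](C)=[S+:1]/[O-:5].FC(F)(F)[C:8]#[CH:3]>>CC(C)C[C@@:7]1(C)[S:1][O:5][CH:3]=[C:8]1C(F)(F)F`

`COc1ccc(/[C:7](C)=[S+:1]/[O-:5])cc1.FC(F)(F)[C:8]#[CH:3]>>COc1ccc([C@:7]2(C)[S:1][O:5][CH:3]=[C:8]2C(F)(F)F)cc1`

Taken from left to right as drawn, the one reaction is a 1,3-dipolar cycloaddition of a sulfine (a thiocarbonyl oxide) to an alkyne and so is the other.

The one change between the two structures is the group on C7: an isobutyl group in the isobutyl member, a 4-methoxyphenyl group in the 4-methoxyphenyl member. On the left-hand side of each reaction stand two molecules. One is the sulfine, in which C7 carries a methyl group and the varied group and is double-bonded to S1; S1 bears a positive formal charge and is bonded to O5, which bears a negative one. The other is the alkyne, the same in both members, with a hydrogen on C3, a trifluoromethyl group on C8 and a triple bond between those two atoms. On the right-hand side stands one neutral molecule with a ring of five atoms: C7, S1, O5, C3 and C8. That ring holds two bonds absent on the left: C7-C8 forms and O5-C3 forms. C7-S1 drops to a single bond, and C8-C3 drops from a triple to a double bond. The two formal charges are gone. The varied group stands directly on C7 on both sides, an atom whose bonds change. In the isobutyl member a methylene carbon joins the group to C7, and the branch point lies one carbon further off. In the 4-methoxyphenyl member a benzene ring carbon is joined to C7, and the methoxy group stands para to that carbon, further off from the bonds that change.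

The same structures, those optimised in the gas phase, are used in both media; the level B3LYP-D3(BJ)/def2-SVP and electronic energy are common to the four reaction energies; for both members the reaction energy is taken between the separate, relaxed molecules of the two sides, right-hand side less left-hand side; which member has the lower, that is the more negative, reaction energy is said only for differences above 1.0 kcal/mol.

In the gas phase, -67.0 kcal/mol is computed as the reaction energy of the isobutyl member, -64.2 kcal/mol as that of the 4-methoxyphenyl member; the isobutyl member's reaction energy is the lower of the two, by 2.8 kcal/mol.

For the reaction energy in a conductor-like polarizable continuum model of toluene the calculation returns -64.3 kcal/mol for the isobutyl member and -61.9 kcal/mol for the 4-methoxyphenyl member: a difference of 2.4 kcal/mol, and the isobutyl member lies lower.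

Subtracting the isobutyl member's reaction energy from the 4-methoxyphenyl member's gives the energy of a formal exchange: the 4-methoxyphenyl member's reaction forwards, the isobutyl member's backwards.

Putting the conductor-like model of toluene in place of the gas phase shifts the isobutyl member's reaction energy by +2.7 kcal/mol and the 4-methoxyphenyl member's by +2.3 kcal/mol; that takes the difference from +2.8 kcal/mol to +2.4 kcal/mol: a change of 0.4 kcal/mol.

In this class, where 566 pairs of 461 reactions are counted, by size, reaction energies shift by 2.5 kcal/mol in the median and differences change by 0.3 kcal/mol; eight in ten differences change by no more than 0.5 kcal/mol; a lower member is named in the gas phase in 435 pairs; in the conductor-like model of toluene that member stays lower in 422, gives way in none, and the call is too close in 13; that count includes this pair.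

On a further pair from this class, carry the difference in the gas phase over unchanged; eight times out of ten the difference in the conductor-like model of toluene lies within 0.5 kcal/mol of that; in 422 of the 435 ranked pairs the lower member stays the same; the 0.3 kcal/mol of a difference compares with 2.5 kcal/mol for a reaction energy on its own: at least double; what is measured is the change of medium, not the error of the continuum model.

Carried over unchanged, this pair's difference would be off by 0.4 kcal/mol, within the 0.5 kcal/mol allowed; in the gas phase as in the conductor-like model of toluene, the lower reaction energy belongs to the isobutyl member.

How often such an estimate holds was counted on some computed cases of the class; for further cases it may hold less often.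

Oxidised sulfur needs a larger basis than def2-SVP. On the same geometries the more reliable ωB97M-V/def2-TZVP gives gas-phase reaction energies of -54.2 kcal/mol for the isobutyl member and -54.1 kcal/mol for the 4-methoxyphenyl member. By those values the two reaction energies are too close to rank. In toluene, by the same solvent shifts as above, they become -51.5 kcal/mol for the isobutyl member and -51.8 kcal/mol for the 4-methoxyphenyl member, so there the two reaction energies are too close to rank.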